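Start with the step as drawn, and look at the groups on its reacting atoms: `FC(F)(F)[C:2]([CH:6]=[CH2:9])=[O:1].C1C[CH:7]=[CH:8]O1>>FC(F)(F)[C:2]1=[CH:6][CH2:9][C@H:7]2CCO[C@H:8]2[O:1]1`. As drawn, from left to right, this step is a hetero-Diels-Alder reaction of a heterodiene with an alkene.

What sits on the left? The first molecule, `[CH2:9]=[CH:6][C:2](=[O:1])C(F)(F)F`, is a ketone: its carbonyl carbon C2 bears a trifluoromethyl group and a vinyl group, with C6 as the inner vinyl carbon and C9 as the terminal methylene. The heterodiene is the chain O1, C2, C6, C9. The second molecule, `[CH:7]1=[CH:8]OCC1`, is dihydrofuran, a five-membered ring with one oxygen. Its alkene carbons are C7 and C8: C8 carries the ring oxygen, C7 carries a ring methylene, and each has one hydrogen.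

And on the right? You find one fused bicyclic molecule, `FC(F)(F)[C:2]1=[CH:6][CH2:9][C@H:7]2CCO[C@H:8]2[O:1]1`. Which bonds are new? C9-C7 forms, and O1-C8 forms. What happens to the double bonds you started with? C2-O1 drops to a single bond, C9-C6 drops to a single bond, and C7-C8 drops to a single bond, while C6-C2 rises to a double bond. The new ring has six members, one of them an oxygen. In the product, C8 bears two oxygens, O1 and the oxygen of the five-membered ring, and C2 bears O1 and the trifluoromethyl group. C7 and C8 are both drawn with a defined configuration.

One set of geometries, optimised at B3LYP-D3(BJ)/def2-SVP, serves both levels; all energies are electronic energies in the gas phase; by reaction energy is meant the difference between the separate, relaxed molecules of the two sides. This step's reaction energy is -32.2 kcal/mol at B3LYP/def2-SVP and -39.2 kcal/mol at B3LYP-D3(BJ)/def2-SVP; that is a shift of -7.0 kcal/mol. For this class (174 counted steps), the median shift is -6.8 kcal/mol, with eight of ten between -8.8 kcal/mol and -5.6 kcal/mol; among those counted, this step lies inside that span. Given a further step of the class, the class's rule gives its reaction energy at B3LYP-D3(BJ)/def2-SVP as the one at B3LYP/def2-SVP less 6.8 kcal/mol, allowing 2.0 kcal/mol (how far the span above reaches from its median); what the margin covers is the shift's spread among the counted steps, not the error of either level. Worked on this step, -32.2 kcal/mol less 6.8 kcal/mol makes -39.0 kcal/mol; the calculation at B3LYP-D3(BJ)/def2-SVP has -39.2 kcal/mol; the difference, 0.2 kcal/mol, is inside the margin.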